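`C=[CH:3][CH:2]([CH:4]=[CH2:6])[NH:5]C`

C2 in the reactant is a saturated carbon that bears one hydrogen, the nitrogen N5 and two vinyl groups. N5 carries a hydrogen and a methyl group. One vinyl group is attached through C3, which holds the hydrogen H3 and is doubly bonded to a methylene end. The other is attached through C4, which is doubly bonded to the methylene end C6. The reaction as drawn is `C=[CH:3][CH:2]([CH:4]=[CH2:6])[NH:5]C>>C=[C:3]=[CH:2][CH:4]([CH3:6])[NH:5]C`. Comparing the two sides, N5 has moved from C2 to C4, and H3 has moved from C3 to C6. The new bonds are C4-N5 and C6-H3; the bonds lost are N5-C2 and C3-H3. Two bonds thus form and two break. In addition, C2-C3 rises to a double bond, and C4-C6 drops to a single bond. C3 stands between two double bonds in the product, and C4 carries a hydrogen, N5, C2 and the methyl group that C6 has become. The atoms C2, C3, H3, C6, C4 and N5 form a ring of six atoms at the transition state. The structures leave open where on the path the transition state lies and in which sequence the four bonds change.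

By bond order is meant the Wiberg bond order in the IAO basis, by charge the IAO charge. Energies are given in electronic energy at B3LYP-D3(BJ)/def2-SVP in the gas phase, unless something else is named, and a barrier is counted from the minimum at the reactant end of the path. The pair of atoms to look at on the path is C4 and N5, bonded in the product as drawn. At 25% of the stretch of the path in which the bonds change the electronic energy at B3LYP-D3(BJ)/def2-SVP in the gas phase is 70.9 kcal/mol above the minimum at the reactant end of the path, with C6-H3 at 2.36 Å (bond order 0.04), C4-N5 at 1.62 Å (0.60), C3-H3 at 1.10 Å (0.89), N5-C2 at 1.52 Å (0.86). Do the bonds change together or one after the other? Along the path C4-N5 changes before C6-H3, and along the path C3-H3 lags behind C4-N5. The bond that N5 gives up is N5-C2. Along the path C4-N5 changes before N5-C2. At which points of the stretch do the two carbon-nitrogen bonds reach the middle of their change? C4-N5 reaches half of its change at 22% of the stretch of the path in which the bonds change, and N5-C2 reaches half of its change at 75% of that stretch. What of H3 on its way from C3 to C6? Along the path C3-H3 and C6-H3 change together.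

Where does the transition state lie? The transition state lies at 56% of the stretch of the path in which the bonds change. For the height of this saddle point, the calculation gives a barrier of 89.1 kcal/mol in electronic energy above the minimum at the reactant end of the path at B3LYP-D3(BJ)/def2-SVP in the gas phase. Beside it stands a barrier of 91.2 kcal/mol in electronic energy above the minimum at the reactant end of the path at ωB97M-V/def2-TZVP//B3LYP-D3(BJ)/def2-SVP in the gas phase. How far have the four forming and breaking bonds come at this saddle point? The four forming and breaking bonds have made 50% of their change in bond order at the transition state, on average: by that measure (under 40% early, over 60% late) it is central; where it lies on the way, in per cent of the stretch, is another measure.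

Beyond the transition state, the atoms to watch are N5 and C2, the pair that parts in the reaction. At 97% of the stretch of the path in which the bonds change the electronic energy at B3LYP-D3(BJ)/def2-SVP in the gas phase is 45.0 kcal/mol above the minimum at the reactant end of the path, with C6-H3 at 1.10 Å (bond order 0.94), C4-N5 at 1.48 Å (0.95), C3-H3 at 2.30 Å (0.01), N5-C2 at 2.01 Å (0.16). At 97% of that stretch the path is not yet at its end: the energy there lies 40.0 kcal/mol above the minimum at the product end of the path. The step as a whole has a reaction energy of 5.0 kcal/mol in electronic energy between the minima at the two ends of the path at B3LYP-D3(BJ)/def2-SVP in the gas phase.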